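Two new bonds have to be made between `C=C[N:9]=[N+:1]=[N-:6]` and `c1coc(C[C:2]#[CH:7])n1`: one from N9, the nitrogen that carries the vinyl group, and one from the terminal N6, each to a carbon of the C2-C7 triple bond. No bond has to break outright. N1 stays bonded to N9 and N6, and C2 stays bonded to C7. Let us read along the chain on the board: N9 is joined to N1, N1 to N6, with a formal positive charge on N1 and a formal negative charge on N6. On the other molecule, C2 carries the methylene group that leads to the oxazole ring, and C7 carries a hydrogen. The product is a five-membered ring of three nitrogens and two carbons, and the vinyl group and the oxazole ring come along unchanged.

The ends can pair in two ways. On the substituted carbon at terminal nitrogen path, N9-C7 and N6-C2 form, and we arrive at `C=C[n:9]1[cH:7][c:2](Cc2ncco2)[n:6][n:1]1`. There the ring carbon bonded to N9 carries the hydrogen. On the substituted carbon at substituted nitrogen path, N9-C2 and N6-C7 form, and we arrive at `C=C[n:9]1[n:1][n:6][cH:7][c:2]1Cc1ncco1`. There the ring carbon bonded to N9 carries the methylene group. The atoms are the same and the partners are crossed.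

That leaves us three questions. How far apart do the two forming bonds stand at each transition state? How far has each path come by then? And which barrier is the lower one, and by how much?

Take the substituted carbon at terminal nitrogen path first. The optimised saddle point shows lengths of 2.21 Å for N9-C7 and 2.16 Å for N6-C2 at the transition state of the substituted carbon at terminal nitrogen path. To follow how far each bond has changed, we need a scale: bond orders are Wiberg bond orders in the IAO basis, at B3LYP-D3(BJ)/def2-SVP. On that scale, on average the two forming bonds stand at 22% of their change in bond order at the transition state of the substituted carbon at terminal nitrogen path, and N6-C2 and N9-C7 are about equally far along at the transition state of the substituted carbon at terminal nitrogen path. Beside these stands a synchronicity of 0.99 at the transition state of the substituted carbon at terminal nitrogen path.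

Now the crossed pairing. Its saddle point has lengths of 2.24 Å for N9-C2 and 2.11 Å for N6-C7 at the transition state of the substituted carbon at substituted nitrogen path. On average the two forming bonds stand at 23% of their change in bond order. The same structure comes with a synchronicity of 0.91 at the transition state of the substituted carbon at substituted nitrogen path.

Next we turn to the heights of the two paths, and we fix the convention once: unless the sentence names something else, read every energy as electronic energy at ωB97M-V/def2-TZVP on geometries from B3LYP-D3(BJ)/def2-SVP in the gas phase and every barrier as measured from the separated molecules. With both structures in hand, from the substituted carbon at substituted nitrogen path to the substituted carbon at terminal nitrogen path the barrier in electronic energy above the separated molecules at ωB97M-V/def2-TZVP//B3LYP-D3(BJ)/def2-SVP in the gas phase goes up by 2.0 kcal/mol, from 18.1 kcal/mol to 20.1 kcal/mol. On that gap, the substituted carbon at substituted nitrogen path is favoured over the substituted carbon at terminal nitrogen path, of the paths computed.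

What sets the two transition states apart? Let us begin with progress along the new bonds. The mean share of their change in bond order that the two forming bonds have made at the transition state of the substituted carbon at substituted nitrogen path, 23%, and that at the transition state of the substituted carbon at terminal nitrogen path, 22%, are about the same. And where do they stand on the way from the starting molecules to the ring? The transition state is early in both paths. How evenly do the two new bonds share the work? The synchronicity at the transition state of the substituted carbon at terminal nitrogen path, 0.99, is larger than that at the transition state of the substituted carbon at substituted nitrogen path, 0.91. We can also hold the two distances against each other, path by path. N9-C7 at the transition state of the substituted carbon at terminal nitrogen path, 2.21 Å, is longer than N6-C2, 2.16 Å. On the crossed path, N9-C2 at the transition state of the substituted carbon at substituted nitrogen path, 2.24 Å, is longer than N6-C7, 2.11 Å.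

What about the far end of each path, the two rings themselves? The reaction energy in electronic energy between the separate, relaxed molecules of the two sides at ωB97M-V/def2-TZVP//B3LYP-D3(BJ)/def2-SVP in the gas phase on the substituted carbon at terminal nitrogen path, -75.2 kcal/mol, is lower than that on the substituted carbon at substituted nitrogen path, -73.5 kcal/mol. One last look at the two barriers, from the geometries' own level: the barrier in electronic energy above the separated molecules at B3LYP-D3(BJ)/def2-SVP in the gas phase on the substituted carbon at terminal nitrogen path, 13.8 kcal/mol, is higher than that on the substituted carbon at substituted nitrogen path, 10.9 kcal/mol.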